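Two paths leave the same four-membered ring ketone, `O=[C:6]1[CH:5]=[C:7](Cl)[C@@H:4]1c1ccncc1`, which is drawn for the second path with the opposite handedness at C4, `O=[C:6]1[CH:5]=[C:7](Cl)[C@H:4]1c1ccncc1`. These are mirror images, and either enantiomer can take either path. The ring runs from C6 through C5 and C7 to C4 and back to C6, with a double bond drawn between C5 and C7. C6 carries the carbonyl oxygen, C7 the chlorine and C4 the pyridyl group.

The list of changing bonds is the same on both paths. C6-C4 breaks and the ring opens. C6-C5 rises to a double bond, C7-C4 rises to a double bond, and C5-C7 drops to a single bond. The paths therefore go by the name of the new alkene. On the E-alkene path, `O=[C:6]1[CH:5]=[C:7](Cl)[C@@H:4]1c1ccncc1>>O=[C:6]=[CH:5]/[C:7](Cl)=[CH:4]\c1ccncc1`, the pyridyl group ends up across C7-C4 from the chlorine, in `O=C=C/C(Cl)=C\c1ccncc1`. On the Z-alkene path it ends up on the same side as the chlorine, in `O=C=C/C(Cl)=C/c1ccncc1`.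

That leaves three open questions. How far has the ring bond stretched at each saddle point? How high does each saddle point stand above the reactant? And what separates the two transition states?

The stretching comes first, and with it a word on terms: bond orders are Wiberg bond orders in the IAO basis, at B3LYP-D3(BJ)/def2-SVP. Along the E-alkene path the ring opens at the bond between the carbonyl carbon and the carbon bearing the pyridyl group, and the optimised saddle point has C6-C4 at 2.15 Å at the E-alkene transition state. The Z-alkene path opens the same bond, and its optimised saddle point has C6-C4 at 2.14 Å at the Z-alkene transition state.

How high do these two saddle points stand? Barriers are counted from the reactant at its lowest located minimum; unless something else is named they are given in electronic energy, in the gas phase, at ωB97M-V/def2-TZVP//B3LYP-D3(BJ)/def2-SVP. Setting the two paths side by side, from the E-alkene path to the Z-alkene path the barrier in electronic energy above the reactant at its lowest located minimum at ωB97M-V/def2-TZVP//B3LYP-D3(BJ)/def2-SVP in the gas phase goes down by 2.9 kcal/mol, from 26.1 kcal/mol to 23.2 kcal/mol. On these barriers, the Z-alkene path is favoured over the E-alkene path, of the paths computed.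

What sets the two transition states apart? The breaking bond is the place to look at: C6-C4 at the E-alkene transition state, 2.15 Å, and that bond at the Z-alkene transition state, 2.14 Å, are about the same. Then comes the position of each saddle point along its path: the E-alkene transition state is late, while the Z-alkene transition state is central.

And what of the products, each set against its reactant? In the calculation, the reaction energy in electronic energy between the separate, relaxed molecules of the two sides at ωB97M-V/def2-TZVP//B3LYP-D3(BJ)/def2-SVP in the gas phase on the E-alkene path, -2.5 kcal/mol, and that on the Z-alkene path, -1.6 kcal/mol, are about the same.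

The geometry optimisation has its own energies for the two saddle points: the barrier in electronic energy above the reactant at its lowest located minimum at B3LYP-D3(BJ)/def2-SVP in the gas phase on the Z-alkene path, 18.1 kcal/mol, is lower than that on the E-alkene path, 21.9 kcal/mol.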